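The forecaster could see the two structures and which bonds change, and it could see no number from the calculation. The drawing is this: `C[N+:7](=[CH2:8])[N-:5]C(=O)C(F)(F)F.Fc1c(F)c(F)c([C:2]#[CH:9])c(F)c1F>>C[N:7]1[CH2:8][CH:9]=[C:2](c2c(F)c(F)c(F)c(F)c2F)[N:5]1C(=O)C(F)(F)F`. The step drawn here, read from left to right, is a 1,3-dipolar cycloaddition of an azomethine imine to an alkyne. Partner A is `[CH2:8]=[N+:7](C)[N-:5]C(=O)C(F)(F)F`, which bears N5, N7 and C8, and partner B is `[CH:9]#[C:2]c1c(F)c(F)c(F)c(F)c1F`, which bears C2 and C9.

Partner A carries a trifluoroacetyl group on N5, a methyl group on N7 and a methylene end at C8. Partner B is a terminal alkyne: C9 carries the hydrogen and C2 carries the pentafluorophenyl ring. The new bonds are C8-C9 and N5-C2. In the product C8-N7 drops to a single bond, and C9-C2 ends up as a double bond. A five-membered ring closes.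

Anyone can read that much off the page. The forecaster reasoned that the trifluoroacetyl group should pull the negative charge of N5 into the carbonyl; it reasoned that N5 should then be a weak nucleophile and C8 the more reactive end. The forecaster thought that the pentafluorophenyl ring should leave the alkyne electron-poor too. It concluded that C8 should attack C9 hardest while N5 would close onto C2 from farther away. The forecaster pictured a short C8-C9 distance and a longer N5-C2 distance at the transition state, with both still beyond their final lengths. The forecaster assumed that such a structure would stand in the central region between reactants and product. The forecaster judged that both partners would be electron-poor, so the orbital gap should not be especially small; it also reasoned that the acyl group should stabilise partner A, and it guessed its barrier from there.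

Now for the calculation, which finds a transition state with a single imaginary frequency of 424i cm-1. What a chemist wants to see there is how the two new bonds look. On the carbon end the optimised structure has C8-C9 measuring 2.03 Å at the transition state, on its way to C8-C9 measuring 1.51 Å at the product end of the path. The blind forecast of 2.22 Å for C8-C9 at the transition state came out 0.19 Å too long. On the nitrogen end the structure has N5-C2 measuring 2.74 Å, on its way to N5-C2 measuring 1.43 Å at the product end of the path. The blind forecast of 2.48 Å for N5-C2 at the transition state came out 0.26 Å too short.

Next is the question of how far each bond has got. By bond order is meant the Wiberg bond order in the IAO basis, by charge the IAO charge, at B3LYP-D3(BJ)/def2-SVP. The structure offers C8-C9 with a bond order of 0.42 at the transition state and N5-C2 with a bond order of 0.11. The partners' own bonds show C8-N7 with a bond order of 1.36 and C9-C2 with a bond order of 2.45. C8-C9 stands at 41% of its change in bond order, and N5-C2 stands at 10% of its change in bond order. On average the two forming bonds stand at 26% of their change in bond order. The blind forecast that the transition state would be central does not hold: the transition state is early.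

Then comes the motion over the saddle point. C8-C9 makes up 94% of the stretching of the two forming bonds in the imaginary mode, and N5-C2 makes up 6% of the stretching of the two forming bonds in the imaginary mode. Along the path C8-C9 changes before N5-C2, and the path has a single stage.

Charge is the next thing to check. Partner A has taken up 0.03 e of charge at the transition state, and partner B has given up 0.03 e of charge at the transition state.

What remains is what all this costs. Unless something else is named, barriers are counted from the separated molecules and given in electronic energy, in the gas phase, at ωB97M-V/def2-TZVP//B3LYP-D3(BJ)/def2-SVP. Bent into its transition-state shape, partner A comes with an electronic distortion energy of partner A of 12.1 kcal/mol at B3LYP-D3(BJ)/def2-SVP in the gas phase. Partner B, bent the same way, comes with an electronic distortion energy of partner B of 8.6 kcal/mol at B3LYP-D3(BJ)/def2-SVP in the gas phase. Against these stands an electronic interaction energy of -20.9 kcal/mol between the two distorted partners at the transition state at B3LYP-D3(BJ)/def2-SVP in the gas phase. Across the whole step the calculation has a reaction energy of -59.4 kcal/mol between the separate, relaxed molecules of the two sides, in electronic energy at ωB97M-V/def2-TZVP//B3LYP-D3(BJ)/def2-SVP in the gas phase. The climb itself comes out as an 8.3 kcal/mol barrier above the separated molecules, in electronic energy at ωB97M-V/def2-TZVP//B3LYP-D3(BJ)/def2-SVP in the gas phase. The blind forecast of 19.0 kcal/mol for the barrier in electronic energy above the separated molecules at ωB97M-V/def2-TZVP//B3LYP-D3(BJ)/def2-SVP in the gas phase came out 10.7 kcal/mol too high.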